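For the step `C[N-:7][N+:4]#[C:9]C(F)(F)F.C1CC1[CH:3]=[CH2:8]>>C[N:7]1[N:4]=[C:9](C(F)(F)F)[CH2:8][C@H:3]1C1CC1`, which bonds change, what ring closes, and how high is the barrier?

One molecule, `C[N-:7][N+:4]#[C:9]C(F)(F)F`, offers a chain of three reacting atoms. N7 carries a methyl group and a formal negative charge, N4 in the middle carries a formal positive charge and no substituent, and C9 carries a trifluoromethyl group. N4 and C9 are joined by a triple bond as drawn. The other molecule, `C1CC1[CH:3]=[CH2:8]`, offers a carbon-carbon double bond: C3 carries a cyclopropyl group and one hydrogen, and C8 is the terminal methylene end with two hydrogens.

The product is `C[N:7]1[N:4]=[C:9](C(F)(F)F)[CH2:8][C@H:3]1C1CC1`, and it holds every atom of both molecules, so the step is an addition. Two bonds form. C9-C8 forms between the carbon with the trifluoromethyl group and the methylene end, and N7-C3 forms between the methylated nitrogen and the carbon with the cyclopropyl group. Each end of the chain is thus joined to one end of the double bond, so a ring closes: N7, N4, C9, C8 and C3 make up a five-membered ring in the product. In the same step C8-C3 drops to a single bond, and the triple bond C9-N4 of the reactant is drawn as a double bond in the product. The formal charges on N7 and N4 are gone from the product, and N7-N4 is drawn as a single bond on both sides. The three-membered ring of the cyclopropyl group is drawn intact, the trifluoromethyl group stays on C9 and the methyl group stays on N7. C3 now bears four different groups and is drawn with one configuration.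

Each number in a solvent rests on single points at the gas-phase geometries, in electronic energy at B3LYP-D3(BJ)/def2-SVP, and is set against the gas phase; the barrier is counted from the complex of the two partners; up to 0.5 kcal/mol counts as about the same. At the saddle point of this step the reacting atoms N7, N4, C9, C8 and C3 form a ring of five atoms. The calculation gives a barrier of 7.7 kcal/mol in the gas phase. In the conductor-like model acetonitrile raises the barrier by 1.0 kcal/mol and toluene raises it by 0.5 kcal/mol: the second counts as about the same as in the gas phase. In SMD acetonitrile raises the barrier by 1.0 kcal/mol and toluene raises it by 0.6 kcal/mol. For each solvent the two continuum models, the conductor-like one and SMD, give barriers within 0.5 kcal/mol of each other. By charge is meant the IAO charge. The labelled atoms are N7, N4 and C9 of the three-atom chain and C3 and C8 of the alkene, and at them C9-C8 and N7-C3 form, C8-C3 drops to a single bond, and C9-N4 passes from triple to double as drawn, while N7-N4 is drawn single throughout. At the transition state the labelled atoms bear 0.18 e less charge, signs aside, than at the reactant end of the path. Of every 100 steps computed alike whose labelled atoms bear over 0.10 e less charge, signs aside, at the transition state, acetonitrile in the conductor-like model lowers the barrier in 31, leaves it about the same in 37 and raises it in 32: this step is one of the 32 with the higher barrier; in SMD acetonitrile raises this step's barrier.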